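`C/[N+:6]([CH2-:9])=[CH:3]\[C:7](C)=O.CC[C:1]#[CH:5]`

Two bonds have to be made, C3-C1 and C9-C5, and the reaction as drawn is `C/[N+:6]([CH2-:9])=[CH:3]\[C:7](C)=O.CC[C:1]#[CH:5]>>CC[C:1]1=[CH:5][CH2:9][N:6](C)[C@H:3]1[C:7](C)=O`. As drawn, from left to right, this step is a 1,3-dipolar cycloaddition of an azomethine ylide to an alkyne. The ylide `[CH2-:9]/[N+:6](C)=[CH:3]/[C:7](C)=O` carries a positive charge on N6 and a negative charge on C9, which is a methylene end. N6 also bears a methyl group and is joined to C3 by a double bond. C3 bears one hydrogen and an acetyl group, whose carbonyl carbon is C7. The alkyne `[CH:5]#[C:1]CC` has an ethyl group on C1 and a hydrogen on C5, and its triple bond C1-C5 takes up both new bonds. The two ends of that triple bond differ: C3, the carbon with the acetyl group, bonds to C1, the carbon with the ethyl group, and the methylene carbon C9 bonds to C5, the carbon with the hydrogen. The product `CC[C:1]1=[CH:5][CH2:9][N:6](C)[C@H:3]1[C:7](C)=O` has a new ring of five atoms, with a double bond between C1 and C5, a single bond between C3 and N6, and a neutral nitrogen at N6. C3 is now a stereocentre. Barriers from the separated molecules, in electronic energy, in the gas phase, on geometries optimised at B3LYP-D3(BJ)/def2-SVP. The barrier of this step: 2.1 kcal/mol at B3LYP-D3(BJ)/def2-SVP; 5.4 kcal/mol at ωB97M-V/def2-TZVP; the move, +3.3 kcal/mol. The 49 steps of its class computed alike show +2.6 kcal/mol in the median for that change, eight of ten between +2.2 kcal/mol and +3.4 kcal/mol: this step lies inside that span. The rule to carry over to a next step of this class computed alike: barrier at B3LYP-D3(BJ)/def2-SVP plus the class's median gives the barrier at ωB97M-V/def2-TZVP, within 0.8 kcal/mol for eight of ten or more of the steps counted. Taken as it is, this step's barrier at B3LYP-D3(BJ)/def2-SVP misses the one at ωB97M-V/def2-TZVP by 3.3 kcal/mol; the class's median added gives a sum of 4.7 kcal/mol, 0.7 kcal/mol away: within the allowance. This step is not among the 49 steps counted.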